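We start with what the forecaster could see, and what it could not. It had the drawn structures and the bonds that change, and it had no number from any calculation. Let us put the same drawing on the board: `[cH:2]1[cH:6][n:10][n:1][cH:8][n:11]1.CN(C)[CH:7]=[CH2:9]>>CN(C)[C@@H:7]1[C@H:6]2[CH:2]=[N:11][C@H:8]([N:1]=[N:10]2)[CH2:9]1`. As drawn, from left to right, this step is a Diels-Alder reaction of an azine with an alkene. Here partner A is `[cH:2]1[cH:6][n:10][n:1][cH:8][n:11]1`, which bears N1, C2, C6, C8, N10 and N11, and partner B is `[CH2:9]=[CH:7]N(C)C`, which bears C7 and C9.

Let us read the drawing slowly. Partner A is a six-membered ring with three nitrogens: N1 and N10 are bonded to each other, C8 is bonded to both N1 and N11, and C2 links N11 to C6. Partner B carries a dimethylamino group on C7, and C9 is its methylene end. Two bonds form, C6-C7 and C8-C9, so a second ring closes across the old one. C6 and C8 are the two ring carbons that take a new bond, and each keeps its hydrogen. In the drawn adduct N1 and N10 make a bridge with a double bond between them, C2-N11 is a double bond, and C7-C9 is a single bond. No atom leaves in this step.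

The forecaster reasoned that the dimethylamino group would concentrate electron density on C9. It mistakenly expected the largest coefficient of the ring's lowest empty orbital at C8, the carbon bonded to two nitrogens; that orbital in fact lies mainly on C2 and the nitrogens. The forecaster concluded that C8-C9 should be the shorter bond, with C6-C7 considerably longer. The forecaster judged that the strong donor and the nitrogen-rich ring should bring the barrier down. The forecaster pictured a transition state that would come early, with both forming bonds still long.

So we have three questions on the board: how long each forming bond is, how far along the path the saddle point stands, and how high it lies. We take them in that order.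

In the optimised structure we find C6-C7 measuring 2.69 Å at the transition state. The forecast of 2.70 Å for C6-C7 came out 0.01 Å too long, which counts as a hit. Then comes C8-C9 measuring 1.82 Å. On the bond at C9, the forecast of 2.10 Å for C8-C9 came out 0.28 Å too long. For scale, the path closes with C6-C7 measuring 1.61 Å at the product end of the path and C8-C9 measuring 1.55 Å.

Lengths alone leave open how far each bond has come, so we need bond orders. One convention goes on the board: the charges are IAO charges and the bond orders are of Wiberg's kind, in the IAO basis, at B3LYP-D3(BJ)/def2-SVP. We write down C6-C7 with a bond order of 0.15 at the transition state and C8-C9 with a bond order of 0.62. Around the old ring we note N10-N1 with a bond order of 1.59, C2-N11 with a bond order of 1.61 and C6-N10 with a bond order of 1.32. The remaining ring bonds are N1-C8 with a bond order of 1.12, C2-C6 with a bond order of 1.27 and C8-N11 with a bond order of 1.14. On partner B we have C7-C9 with a bond order of 1.28. C6-C7 has made 17% of its change in bond order, and C8-C9 has made 65% of its change in bond order. The two forming bonds have made 41% of their change in bond order on average, with a synchronicity of 0.41 at the transition state. The blind forecast that the transition state would be early does not hold: the saddle point is central.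

Next we look at the frontier orbitals of the two molecules. Partner B has the HOMO of partner B at -5.3 eV at B3LYP-D3(BJ)/def2-SVP, and partner A has the LUMO of partner A at -2.3 eV at B3LYP-D3(BJ)/def2-SVP. The gap from the HOMO of partner B to the LUMO of partner A at B3LYP-D3(BJ)/def2-SVP, 3.0 eV, is smaller than the gap from the HOMO of partner A to the LUMO of partner B at B3LYP-D3(BJ)/def2-SVP, 7.7 eV. As for charge, partner A has taken up 0.39 e of charge at the transition state, and partner B has given up 0.39 e of charge at the transition state.

That leaves the energies. Barriers are counted from the separated molecules; unless something else is named they are given in electronic energy, in the gas phase, at ωB97M-V/def2-TZVP//B3LYP-D3(BJ)/def2-SVP. The whole step, from one side of the arrow to the other, comes with a -12.8 kcal/mol reaction energy in electronic energy between the separate, relaxed molecules of the two sides at ωB97M-V/def2-TZVP//B3LYP-D3(BJ)/def2-SVP in the gas phase. What does it cost to bend each partner into shape, and what comes back from their contact? In the calculation, the 27.8 kcal/mol of electronic energy to distort partner A, the 10.8 kcal/mol of electronic energy to distort partner B and the electronic interaction energy of -28.5 kcal/mol between them add up to the barrier of 10.1 kcal/mol in electronic energy above the separated molecules at B3LYP-D3(BJ)/def2-SVP in the gas phase.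

Now we surround the pair with a continuum and ask what happens to the climb. Going from the gas phase to a conductor-like polarizable continuum model of acetonitrile at B3LYP-D3(BJ)/def2-SVP, in electronic energy, lowers the barrier, counted from the separated molecules, by 2.6 kcal/mol. Going from the gas phase to a conductor-like polarizable continuum model of toluene at B3LYP-D3(BJ)/def2-SVP, in electronic energy, lowers the barrier, counted from the separated molecules, by 1.2 kcal/mol.

Last on the board is the height of the climb across the methods we have. Keeping the structures of the saddle point and of the minima on both sides as B3LYP-D3(BJ)/def2-SVP gave them, the barrier in electronic energy above the separated molecules in the gas phase is 10.1 kcal/mol at B3LYP-D3(BJ)/def2-SVP, 14.1 kcal/mol at B3LYP-D3(BJ)/def2-TZVP, 11.2 kcal/mol at M06-2X/6-31G(d), 15.1 kcal/mol at M06-2X/def2-TZVP and 15.7 kcal/mol at ωB97M-V/def2-TZVP. The blind forecast of 9.0 kcal/mol for the barrier in electronic energy above the separated molecules at ωB97M-V/def2-TZVP//B3LYP-D3(BJ)/def2-SVP in the gas phase came out 6.7 kcal/mol too low.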